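In `c1(cccc(OC)c1)NC(=O)c1cc(c[n:4]c1)N1C[C@@H]2N[C@H](C1)C2.[CH3:2][Br:5]>>c1(cc(N2C[C@H]3N[C@@H](C2)C3)c[n+:4]([CH3:2])c1)C(Nc1cccc(OC)c1)=O.[Br-:5]` the new bond N4-C2 forms and C2-Br5 breaks. As drawn, the step is an SN2 attack on an alkyl halide by a pyridine-type ring nitrogen. Reading the drawing, N4 is the ring nitrogen of the substrate, and C2 is the methyl carbon of the bromomethane. That ring also carries the amide group and the bicyclic amine. In the product N4 carries a formal positive charge and Br5 stands alone as bromide.

What has to be known about this step? How high is its barrier, and what does that word mean once the kind of energy and the zero are open? Before any number, the sceptic's demand is a stated frame: the zero is the isolated molecules, in gas-phase electronic energy, where nothing else is named. Both energies and geometries were computed with OrbMol v2 (a neural network potential).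

Taken in that frame, how high does the saddle point stand? The calculation puts the step at a barrier of 26.6 kcal/mol above the separated molecules, in electronic energy. One starting conformer stands behind the barrier.

Is that number the whole of it, or does it move with the kind of energy? The next kind on offer is free energy. The treatment of low modes after Grimme gives each vibration an entropy between that of a harmonic oscillator and that of a free rotor, the softer the vibration the closer to the rotor, while zero-point energy and enthalpy stay harmonic. Free energy (298 K and 1 atm, Grimme's treatment of low modes) instead of electronic energy lifts the barrier counted from the isolated molecules by 12.1 kcal/mol. The step then stands at a barrier of 38.7 kcal/mol above the separate molecules, in free energy.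

Two partners allow two zeros, so which one does a quoted figure use? Back in electronic energy, this saddle point shows a barrier of 29.2 kcal/mol above the two partners' complex, in electronic energy. From the complex of both partners the electronic barrier is 2.6 kcal/mol higher than from the isolated molecules. In free energy, this saddle point shows a barrier of 31.9 kcal/mol above the two partners' complex, in free energy. The potential stands in for ωB97M-V in def2-TZVPD.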